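The groups on the reacting atoms can be read directly from the drawn reaction: `c1ccc([N-:9][N+:4]#[CH:8])cc1.C[C:6](c1ncco1)=[O:5]>>C[C@@:6]1(c2ncco2)[N:9](c2ccccc2)[N:4]=[CH:8][O:5]1`. In the first partner a phenyl group sits on N9, which carries a formal negative charge. Its neighbour N4 carries a formal positive charge and is joined by a triple bond to C8, a terminal carbon that bears one hydrogen. In the second partner the carbonyl carbon C6 bears a methyl group and an oxazole ring, attached through the ring carbon that stands between the ring nitrogen and the ring oxygen; O5 is the carbonyl oxygen.

The step drawn here, read from left to right, is a 1,3-dipolar cycloaddition of a nitrile imine to a carbonyl group.

The drawing fixes the bond changes. Two bonds form, C8-O5 and N9-C6. O5-C6 drops to a single bond. C8-N4 is drawn triple on the left and double on the right. The product `C[C@:6]1(c2ncco2)[O:5][CH:8]=[N:4][N:9]1c1ccccc1` holds a new ring of five atoms. Its members, in order around the ring, are C6, N9, N4, C8 and O5. Both formal charges are gone from the drawing of the product, and C6 has four neighbours in place of three. The phenyl group stays on N9, the hydrogen stays on C8, and the methyl group and the oxazole ring stay on C6.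

Energies are given in electronic energy at B3LYP-D3(BJ)/def2-SVP in the gas phase and a barrier is counted from the complex of the two partners, unless something else is named. Throughout, by bond order is meant the Wiberg bond order in the IAO basis.

The pairs to look at are C8 with O5 and N9 with C6: the point at 2% of the stretch of the path in which the bonds change has an electronic energy at B3LYP-D3(BJ)/def2-SVP in the gas phase of 5.0 kcal/mol above the complex of the two partners, with 2.44 Å for C8-O5 (bond order 0.06), 2.59 Å for N9-C6 (0.07).

How high is the barrier between the two partners and the new ring? The calculation gives a 10.6 kcal/mol barrier above the complex of the two partners, in electronic energy at B3LYP-D3(BJ)/def2-SVP in the gas phase. Beside it stands a 12.4 kcal/mol barrier above the complex of the two partners, in electronic energy at ωB97M-V/def2-TZVP//B3LYP-D3(BJ)/def2-SVP in the gas phase.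

Where does the transition state lie? Judged by how far the bond changes have come at the transition state, 25% on average (under 40% early, over 60% late), the transition state is early; the per cent of the stretch says where it lies on the way, which is another measure. On that second measure, 32% of the stretch of the path in which the bonds change lies before the transition state. Along the path the bonds change in one stage.

The two pairs, C8 with O5 and N9 with C6, are next to look at beyond the transition state: the point at 52% of the stretch of the path in which the bonds change has an electronic energy at B3LYP-D3(BJ)/def2-SVP in the gas phase of 2.5 kcal/mol above the complex of the two partners, with 1.66 Å for C8-O5 (bond order 0.69), 2.23 Å for N9-C6 (0.38).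

The path goes on beyond the point at 52% of that stretch: the energy there is still 40.4 kcal/mol above the minimum at the product end of the path. The computed path has a reaction energy of -37.9 kcal/mol between the minima at the two ends of the path, in electronic energy at B3LYP-D3(BJ)/def2-SVP in the gas phase.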